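In `C[C:4](O)([C-:2]=[NH2+:7])[C:5](N)=O>>C/[C:4](O)=[C:2](/[C:5](N)=O)[NH2:7]`, the bond to be made is C5-C2 and the bond to be broken is C5-C4. A class here gathers steps in which the same bonds change; in this step a carbon-carbon bond forms, a carbon-carbon bond breaks, a carbon-carbon single bond becomes a double bond and a carbon-nitrogen double bond becomes a single bond; its fellow members are steps that start from one molecule, from a public data set, recomputed here. The sorting looks at the changing bonds and at which of them share an atom, at nothing beyond in the molecule; the members hold up to 10 non-hydrogen atoms. The reactant is an open-chain molecule with no ring. C4 is a saturated carbon with four substituents: a methyl group, a hydroxyl group, C2 and C5. C5 is the carbonyl carbon of a primary amide group. C2 carries no hydrogen and has two neighbours, C4 and N7; it bears a formal negative charge and is joined by a double bond to N7, which carries two hydrogens and a formal positive charge. These two formal charges stand on adjacent atoms and cancel, so the reactant is neutral overall. The two bonds at C5 describe a shift of the amide group from C4 to the adjacent C2. In the same step, C2-N7 drops to a single bond and C2-C4 rises to a double bond. What is new in the product is that double bond: C4 now bears the methyl and hydroxyl groups, C2 bears the amide group and an amino group, and no formal charge remains. As drawn, the methyl group and N7 lie on the same side of the double bond. Counted from the minimum at the reactant end of the path: electronic energies, gas phase, geometries from B3LYP-D3(BJ)/def2-SVP throughout. At B3LYP/def2-SVP this step's barrier is 31.3 kcal/mol, at B3LYP-D3(BJ)/def2-SVP 31.4 kcal/mol: a move by +0.1 kcal/mol. For that change the class's median is +0.2 kcal/mol over 137 steps computed alike; eight of ten lie between -0.4 kcal/mol and +0.6 kcal/mol; this step lies inside that span. The class's median move is small, +0.2 kcal/mol, so it is the allowance that counts; the barrier at B3LYP-D3(BJ)/def2-SVP of a next step computed alike is estimated by its barrier at B3LYP/def2-SVP with the class's median added, give or take 0.6 kcal/mol: of the steps counted, eight of ten or more bear that out. If nothing is added, this step's barrier at B3LYP/def2-SVP is 0.1 kcal/mol off the one at B3LYP-D3(BJ)/def2-SVP; the class's median added gives a sum of 31.5 kcal/mol, 0.1 kcal/mol away: within the allowance. This step belongs to the 137 steps counted.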